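The forecaster could see the drawn structures and the bonds that change; it could see no number of the calculation. The reaction as drawn is `C/[CH:9]=[CH:3]/[CH:5]=[CH2:8].O=C1C=C(Br)C(=O)[CH:2]=[CH:1]1>>C[C@H:9]1[CH:3]=[CH:5][CH2:8][C@@H:1]2C(=O)C=C(Br)C(=O)[C@H:2]12`. The step drawn here, read from left to right, is a Diels-Alder reaction. Partner A is `[CH2:8]=[CH:5]/[CH:3]=[CH:9]/C`, which bears C3, C5, C8 and C9, and partner B is `O=C1[CH:1]=[CH:2]C(=O)C(Br)=C1`, which bears C1 and C2. Two bonds form, C8-C1 and C9-C2, while C5-C3 rises to a double bond and C3-C9, C8-C5 and C1-C2 drop to single bonds. C9 carries the methyl group and C8 is a methylene end. C1 and C2 each stand next to a carbonyl group, and the bromine sits on the other double bond of the ring.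

The forecaster reasoned that the two carbonyl groups beside C1 and C2 made this pair a good acceptor. It reasoned that the methyl group made partner A electron-rich. It thought that the bromine would lower the acceptor orbital further. The forecaster judged that this pairing would set the height of the barrier. The forecaster expected C8-C1, at the unsubstituted end, to be the shorter forming bond at the transition state. It reasoned that the methyl group on C9 would keep C9-C2 the longer one. Both forming bonds should still be long at an early transition state, and the reactant double bonds should be only slightly stretched.

The calculation locates a saddle point with a single imaginary frequency of 402i cm-1, and the path has a single stage. At the transition state the reacting atoms form a ring of six atoms, and the shape is exo. Turning to the distances, the optimised structure has a C8-C1 distance of 2.09 Å at the transition state. The forecast of 2.15 Å for C8-C1 is 0.06 Å longer than the calculated value and counts as a hit. The second forming bond stands at a C9-C2 distance of 2.42 Å. The forecast of 2.36 Å for C9-C2 is 0.06 Å shorter than the calculated value and counts as a hit. The product structure has a C8-C1 distance of 1.53 Å at the product end of the path and a C9-C2 distance of 1.55 Å.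

How far have the bonds come? For this question, charges are IAO charges and bond orders are Wiberg bond orders in the IAO basis, at B3LYP-D3(BJ)/def2-SVP. The forming bonds show a C8-C1 bond order of 0.44 at the transition state and a C9-C2 bond order of 0.28. Within partner A the computed structure has a C5-C3 bond order of 1.42, a C8-C5 bond order of 1.41 and a C3-C9 bond order of 1.47. Partner B shows a C1-C2 bond order of 1.37. C8-C1 has made 44% of its change in bond order, and C9-C2 has made 29% of its change in bond order. The two forming bonds have a synchronicity of 0.79 at the transition state. On average the two forming bonds stand at 37% of their change in bond order at the transition state. The blind forecast that the transition state would be early holds: the transition state is early.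

The frontier orbitals of the separate partners come next. The gap from the HOMO of partner A to the LUMO of partner B at B3LYP-D3(BJ)/def2-SVP, 2.3 eV, is smaller than the gap from the HOMO of partner B to the LUMO of partner A at B3LYP-D3(BJ)/def2-SVP, 6.9 eV. At the saddle point the partners exchange charge: partner A has given up 0.22 e of charge at the transition state, and partner B has taken up 0.22 e of charge at the transition state.

The energies remain, and the level is ωB97M-V/def2-TZVP//B3LYP-D3(BJ)/def2-SVP in the gas phase, the energies are given in electronic energy and a barrier is counted from the separated molecules, unless something else is named. Bringing each partner into its transition-state shape has a cost. The electronic distortion energy of partner A at B3LYP-D3(BJ)/def2-SVP in the gas phase, 20.6 kcal/mol, is larger than that of partner B, 11.2 kcal/mol. The 20.6 kcal/mol of electronic energy to distort partner A, the 11.2 kcal/mol of electronic energy to distort partner B and the electronic interaction energy of -25.5 kcal/mol between them add up to the barrier of 6.3 kcal/mol in electronic energy above the separated molecules at B3LYP-D3(BJ)/def2-SVP in the gas phase. The whole step comes out with a -44.0 kcal/mol reaction energy in electronic energy between the separate, relaxed molecules of the two sides at ωB97M-V/def2-TZVP//B3LYP-D3(BJ)/def2-SVP in the gas phase. For the climb itself, the calculation arrives at a barrier that comes to 13.8 kcal/mol in electronic energy above the separated molecules at ωB97M-V/def2-TZVP//B3LYP-D3(BJ)/def2-SVP in the gas phase. The blind forecast of 12.0 kcal/mol for the barrier in electronic energy above the separated molecules at ωB97M-V/def2-TZVP//B3LYP-D3(BJ)/def2-SVP in the gas phase lies 1.8 kcal/mol under the calculated value and counts as a hit.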